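`N#Cc1cccc(C[CH2:1][C:8](=O)[CH:4]=[N+:6]=[N-:7])c1`

One bond has to be made and two broken here: C1-C4 forms, C1-C8 breaks and C4-N6 breaks. In the same step C8-C4 rises to a double bond, and N6-N7, drawn as a double bond in the reactant, is the triple bond of dinitrogen in the product. The whole change, with its reacting atoms labelled, is `N#Cc1cccc(C[CH2:1][C:8](=O)[CH:4]=[N+:6]=[N-:7])c1>>N#Cc1cccc(C[CH2:1][CH:4]=[C:8]=O)c1.[N:6]#[N:7]`.

The reactant, `N#Cc1cccc(CCC(=O)C=[N+]=[N-])c1`, is an open-chain ketone that carries a diazo group next to its carbonyl carbon. Its labelled form is `N#Cc1cccc(C[CH2:1][C:8](=O)[CH:4]=[N+:6]=[N-:7])c1`. C8 is the carbonyl carbon, and its three neighbours as drawn are the oxygen, C1 and C4. C4 bears one hydrogen and the diazo nitrogen N6, which carries a formal positive charge, while the terminal nitrogen N7 carries a formal negative charge. C1 is a methylene carbon. Its other carbon neighbour is a second methylene group, which is attached to a benzene ring. That ring has a cyano group in the meta position relative to the chain. Neither the ring nor the cyano group is attached directly to a reacting atom, and no reacting atom lies in a ring.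

The organic product, `N#Cc1cccc(C[CH2:1][CH:4]=[C:8]=O)c1`, is a ketene. The oxygen remains on C8, and C4 keeps its hydrogen and now carries the methylene carbon C1, so the chain has been reordered around these atoms. The second methylene group stays on C1, and the benzene ring stays on that group, with its cyano group still meta to the chain. The other product is dinitrogen, `[N:6]#[N:7]`, which consists of N6 and N7 and has no bond to the organic product.

This reaction's class has a card, which rests on 56 reactions of our own computing; each is, as drawn, a Wolff rearrangement, and has a path that joins its two ends; all of them start from a diazoketone in which a primary carbon shifts (Wolff). The level is ωB97M-V/def2-TZVP//B3LYP-D3(BJ)/def2-SVP in the gas phase, the energies are electronic, and a barrier counts from the minimum at the reactant end of the path. The card's median barrier is 34.0 kcal/mol, and eight of ten of its barriers lie between 33.0 kcal/mol and 36.1 kcal/mol. The card's test on itself: each member is left out in turn and given the median of the others; the mean absolute error is 1.0 kcal/mol, and 88% of the estimates lie within two kcal/mol. This reaction's own estimate, made without it, is 34.0 kcal/mol. Its calculated barrier is 35.2 kcal/mol. That lies inside the span of the card's middle eight tenths. The estimate is 1.2 kcal/mol too low; this miss is about as large as the card's mean error, 1.0 kcal/mol. At the saddle point, for C1-C4 the card's middle eight tenths run from 2.20 Å to 2.24 Å, the card's estimate is 2.22 Å, the calculated length 2.22 Å; for C1-C8 the card's middle eight tenths run from 1.59 Å to 1.64 Å, the card's estimate is 1.60 Å, the calculated length 1.60 Å; for C4-N6 the card's middle eight tenths run from 2.11 Å to 2.23 Å, the card's estimate is 2.19 Å, the calculated length 2.14 Å. Judged by how far the bond changes have come, the transition state is central.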